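What barrier does this step have in two kinds of calculation, where does it stand among the steps of its class, and what does that allow for a next step of the class? In `CN[CH:2]=[CH2:1].C[O:9][CH3:4]>>CN[CH:2]([O:9]C)[CH2:1][CH3:4]`, C2 carries a methylamino group and one hydrogen, and its double-bond partner C1 is a terminal methylene carbon. This step is classed by the bonds that change in it: a carbon-carbon bond forms, a carbon-oxygen bond forms, a carbon-oxygen bond breaks and a carbon-carbon double bond becomes a single bond; the other members are steps that start from two molecules, taken from a public data set and computed anew, that share this pattern. The sorting looks at the changing bonds and at which of them share an atom, at nothing beyond in the molecules; the members hold up to 10 non-hydrogen atoms. One molecule, `[CH2:1]=[CH:2]NC`, is an enamine whose nitrogen is bonded directly to C2 and also bears a methyl group and a hydrogen. The other, `C[O:9][CH3:4]`, is dimethyl ether, whose oxygen O9 carries two methyl groups, of which C4 is the reacting one. Neither molecule carries a formal charge. In the step, C4-O9 breaks, C4-C1 forms, O9-C2 forms, and C2-C1 drops to a single bond. At the saddle point, the reacting atoms C1, C2, O9 and C4 form a ring of four atoms. In the product, `[CH3:4][CH2:1][CH:2](NC)[O:9]C`, C1 is a methylene carbon that now bears the methyl group C4, and C2 now bears a methoxy group through O9 along with its methylamino group and hydrogen. The geometries come from B3LYP-D3(BJ)/def2-SVP; the barriers, electronic energies in the gas phase, count from the separated molecules. This step's barrier is 79.9 kcal/mol at B3LYP/def2-SVP and 74.7 kcal/mol at B3LYP-D3(BJ)/def2-SVP: it moves by -5.2 kcal/mol. The class's own record, 179 steps computed alike: a median move of -6.4 kcal/mol, eight of ten from -8.1 kcal/mol to -5.2 kcal/mol: this step lies at the upper edge of that span. The barrier at B3LYP-D3(BJ)/def2-SVP of a next step computed alike is estimated by its barrier at B3LYP/def2-SVP with the class's median added, give or take 1.7 kcal/mol: the sum lay that near in eight of ten or more of the steps counted. Taken as it is, this step's barrier at B3LYP/def2-SVP misses the one at B3LYP-D3(BJ)/def2-SVP by 5.2 kcal/mol; the class's median added gives a sum of 73.5 kcal/mol, 1.2 kcal/mol away: within the allowance. The 179 steps counted include this step.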